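`CO[C:4]1=[C:5](C(F)(F)F)[CH2:7][C:3](=O)[O:6][CH2:9]1`

The question is what exchanging the group on C5 does to the barrier when a six-membered ring loses carbon dioxide, with a trifluoromethyl member and a trimethylsiloxy member set side by side. The trifluoromethyl member is `CO[C:4]1=[C:5](C(F)(F)F)[CH2:7][C:3](=O)[O:6][CH2:9]1` and the trimethylsiloxy member is `CO[C:4]1=[C:5](O[Si](C)(C)C)[CH2:7][C:3](=O)[O:6][CH2:9]1`. Both rings carry a methoxy group on C4, and C4 is double-bonded to C5, which bears the varied group. C5 is bonded to the ring methylene C7, C7 to the carbonyl carbon C3, C3 to the ring oxygen O6, O6 to the methylene C9, and C9 back to C4. C7-C3 and C9-O6 break, and C3 and O6 leave as carbon dioxide. C7-C5, C4-C9 and C3-O6 rise to double bonds, while C5-C4 drops to a single bond. The varied group stands on a reacting atom: C5 forms and breaks no bond, but both its ring bonds change order, and its neighbour C7 loses a bond.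

From these structures the forecaster reasoned that C9-O6 would lengthen ahead of C7-C3. The forecaster reasoned that positive character would then develop over C9, C4 and C5. The group on C5 would sense that charge directly. The oxygen lone pair of the trimethylsiloxy group should share it. A trifluoromethyl group should destabilize it and would offer no lone pair. The forecaster expected the trimethylsiloxy member to have the lower barrier and guessed a size for the gap.

Barriers are counted from the reactant at its lowest located minimum; unless something else is named they are given in electronic energy, in the gas phase, at ωB97M-V/def2-TZVP//B3LYP-D3(BJ)/def2-SVP. The blind forecast that the trimethylsiloxy member would have the lower barrier holds: the barrier in electronic energy above the reactant at its lowest located minimum at ωB97M-V/def2-TZVP//B3LYP-D3(BJ)/def2-SVP in the gas phase for the trimethylsiloxy member, 36.6 kcal/mol, is lower than that for the trifluoromethyl member, 49.7 kcal/mol. On the size of the gap, the blind forecast of 4.0 kcal/mol for the gap by which the trimethylsiloxy member would lie below the other, both barriers taken in electronic energy above the reactant at its lowest located minimum at ωB97M-V/def2-TZVP//B3LYP-D3(BJ)/def2-SVP in the gas phase, came out 9.1 kcal/mol too small. In the calculation, the barrier in electronic energy above the reactant at its lowest located minimum at ωB97M-V/def2-TZVP//B3LYP-D3(BJ)/def2-SVP in the gas phase of the trifluoromethyl member lies 13.1 kcal/mol above that of the trimethylsiloxy member. The barrier in electronic energy above the reactant at its lowest located minimum at B3LYP-D3(BJ)/def2-SVP in the gas phase for the trifluoromethyl member, 43.0 kcal/mol, is higher than that for the trimethylsiloxy member, 30.8 kcal/mol.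

Now the two transition states. Bond orders are Wiberg bond orders in the IAO basis, at B3LYP-D3(BJ)/def2-SVP. C5 is bonded to C7. The bond to ask about next is C7-C3. The share of its change in bond order that C7-C3 has made at the transition state of the trimethylsiloxy member, 21%, is smaller than that at the transition state of the trifluoromethyl member, 35%. The other breaking bond is C9-O6, and the share of its change in bond order that C9-O6 has made at the transition state of the trimethylsiloxy member, 68%, and that at the transition state of the trifluoromethyl member, 67%, are about the same. At the transition state of the trifluoromethyl member, C9-O6 is further along than C7-C3, and C9-O6 is further along than C7-C3 at the transition state of the trimethylsiloxy member. Taking the step as a whole, the mean share of their change in bond order that the two breaking bonds have made at the transition state of the trifluoromethyl member, 51%, is larger than that at the transition state of the trimethylsiloxy member, 45%. On how evenly the bonds change, the synchronicity at the transition state of the trifluoromethyl member, 0.68, is larger than that at the transition state of the trimethylsiloxy member, 0.48. The transition state is central in both members. As for where the step ends, the reaction energy in electronic energy between the separate, relaxed molecules of the two sides at ωB97M-V/def2-TZVP//B3LYP-D3(BJ)/def2-SVP in the gas phase for the trimethylsiloxy member, -3.7 kcal/mol, and that for the trifluoromethyl member, -4.3 kcal/mol, are about the same.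

Does the progress of C7-C3 at the transition state go along with the barrier in this pair?

In this pair the lower barrier in electronic energy above the reactant at its lowest located minimum at ωB97M-V/def2-TZVP//B3LYP-D3(BJ)/def2-SVP in the gas phase goes with the smaller share of its change in bond order that C7-C3 has made at the transition state.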